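Look at the drawing before anything else: `COC(=O)c1ccc([C:9]#[N+:2][CH-:4][C:1](OC)=[CH2:6])cc1>>COC(=O)c1ccc([C:9]2=[N:2][CH:4]=[C:1](OC)[CH2:6]2)cc1`. What sits on the reacting atoms? C9 carries a benzene ring, and across that ring stands the methyl ester group. C9 is triply bonded to N2, which bears a formal positive charge. N2 is joined to C4, which holds one hydrogen and a formal negative charge. C4 is joined to C1, and C1 carries the methoxy group and a double bond to C6, a methylene end.

Now the right-hand side. What has to happen? C9-C6 forms, and that is the one new bond. C9 and C6 sit at the two ends of the chain, so a ring closes, and the product holds a five-membered ring of C9, N2, C4, C1 and C6. In the same step, C4-C1 rises to a double bond and C1-C6 drops to a single bond, while C9-N2 is drawn double in the product. The formal charges are gone. As drawn, from left to right, this step is a 1,5-electrocyclisation of a C-vinyl nitrile ylide.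

That leaves you with two open questions. How high is the saddle point of this step, and how far does that number differ from one level of theory to another? The saddle point and the minima on both sides were optimised at B3LYP-D3(BJ)/def2-SVP. Unless the sentence names something else, read every energy as electronic energy at B3LYP-D3(BJ)/def2-SVP in the gas phase and every barrier as measured from the reactant at its lowest located minimum.

So what does the level of the geometries give? The calculation has a barrier that comes to 13.8 kcal/mol above the reactant at its lowest located minimum, in electronic energy at B3LYP-D3(BJ)/def2-SVP in the gas phase. For the whole step you get a reaction energy of -41.8 kcal/mol between the reactant and the product, each at its lowest located minimum, in electronic energy at B3LYP-D3(BJ)/def2-SVP in the gas phase.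

Now keep those structures as they are. Every further level is a single point on them, and you can take the two in turn, one name after the other.

Start with ωB97M-V/def2-TZVP. What becomes of the saddle point? Here the step has a barrier that comes to 11.5 kcal/mol above the reactant at its lowest located minimum, in electronic energy at ωB97M-V/def2-TZVP//B3LYP-D3(BJ)/def2-SVP in the gas phase. With B3LYP-D3(BJ)/def2-SVP as the reference, ωB97M-V/def2-TZVP//B3LYP-D3(BJ)/def2-SVP gives a barrier, counted from the reactant at its lowest located minimum, that is 2.3 kcal/mol lower, in electronic energy in the gas phase. And the whole step? It ends with a reaction energy of -49.4 kcal/mol between the reactant and the product, each at its lowest located minimum, in electronic energy at ωB97M-V/def2-TZVP//B3LYP-D3(BJ)/def2-SVP in the gas phase.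

Then comes ωB97X-D/6-311+G(d,p). How high is the saddle point now? You find a barrier that comes to 12.4 kcal/mol above the reactant at its lowest located minimum, in electronic energy at ωB97X-D/6-311+G(d,p)//B3LYP-D3(BJ)/def2-SVP in the gas phase. With B3LYP-D3(BJ)/def2-SVP as the reference, ωB97X-D/6-311+G(d,p)//B3LYP-D3(BJ)/def2-SVP gives a barrier, counted from the reactant at its lowest located minimum, that is 1.4 kcal/mol lower, in electronic energy in the gas phase. The whole step closes with a reaction energy of -48.9 kcal/mol between the reactant and the product, each at its lowest located minimum, in electronic energy at ωB97X-D/6-311+G(d,p)//B3LYP-D3(BJ)/def2-SVP in the gas phase.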